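`CO[C:6]([CH:4]=[CH2:1])=[CH2:5].CC/[CH:2]=[N:8]/C`

Keep your eye on one carbon, C6 of the diene, and on what you find attached to it: a methoxy, chloro, formyl, bromo, methyl or fluoro group. Here is the methoxy member as drawn: `CO[C:6]([CH:4]=[CH2:1])=[CH2:5].CC/[CH:2]=[N:8]/C>>CC[C@@H:2]1[CH2:5][C:6](OC)=[CH:4][CH2:1][N:8]1C`. What happens in it, and in the other five? You can read that off the labels. Two new bonds form, C5-C2 and C1-N8, and the reacting atoms make a ring of six atoms at the transition state. C2-N8 drops to a single bond. C5-C6 and C4-C1 each drop to a single bond, and C6-C4 rises to a double bond. The partner is the same in all six: `CC/[CH:2]=[N:8]/C`, with its ethyl group on C2 and its methyl group on N8.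

Where does the varied group stand relative to all this? Walk along the chain. C6 takes part in neither new bond, yet it is bonded directly to C5, one end of the diene, and reaches C1, the other end, through C4. In the product, here `CC[C@@H:2]1[CH2:5][C:6](OC)=[CH:4][CH2:1][N:8]1C`, the group sits on the ring at C6, on the new double bond.

Now sort the six by the atom that touches C6. The chloro, bromo and fluoro members carry chlorine, bromine and fluorine there, as in `C=CC(=C)Br`. The methoxy member has oxygen there, `C=CC(=C)OC`. The formyl and methyl members have carbon there, `C=CC(=C)C=O` and `C=CC(=C)C`, and the formyl carbon is itself double-bonded to oxygen.

Three questions are open. How high is each barrier, what changes along with it, and how far have the new bonds come?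

How high, then? One convention comes with the answer: unless something else is named, an energy here is an electronic energy at ωB97M-V/def2-TZVP on geometries from B3LYP-D3(BJ)/def2-SVP in the gas phase and a barrier is counted from the separated molecules. In the calculation, the highest barriers in electronic energy above the separated molecules at ωB97M-V/def2-TZVP//B3LYP-D3(BJ)/def2-SVP in the gas phase in the series are about the same: 25.6 kcal/mol for the methoxy member and 25.5 kcal/mol for the methyl member. Bromine on C6 and the formyl group make a pair: the barrier in electronic energy above the separated molecules at ωB97M-V/def2-TZVP//B3LYP-D3(BJ)/def2-SVP in the gas phase for the formyl member, 22.0 kcal/mol, and that for the bromo member, 22.7 kcal/mol, are about the same. With chlorine on C6 you meet a 23.0 kcal/mol barrier in electronic energy above the separated molecules at ωB97M-V/def2-TZVP//B3LYP-D3(BJ)/def2-SVP in the gas phase for the chloro member. With fluorine you meet a 23.6 kcal/mol barrier in electronic energy above the separated molecules at ωB97M-V/def2-TZVP//B3LYP-D3(BJ)/def2-SVP in the gas phase for the fluoro member. Across all six the computed spread is a range of 3.6 kcal/mol between the lowest and the highest value of the barrier in electronic energy above the separated molecules at ωB97M-V/def2-TZVP//B3LYP-D3(BJ)/def2-SVP in the gas phase in the series.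

What changes from member to member along with those barriers? Take one quantity at a time, starting with the reaction energy. In rising order of the reaction energy in electronic energy between the separate, relaxed molecules of the two sides at ωB97M-V/def2-TZVP//B3LYP-D3(BJ)/def2-SVP in the gas phase: the formyl member, -36.7 kcal/mol; the bromo member, -34.0 kcal/mol, and the chloro member, -33.8 kcal/mol, about the same; the fluoro member, -32.6 kcal/mol, and the methoxy member, -32.5 kcal/mol, and the methyl member, -32.4 kcal/mol, about the same. Does the reaction energy go along with the barrier here? Among the six members, in every pair that differs in both, the lower barrier in electronic energy above the separated molecules at ωB97M-V/def2-TZVP//B3LYP-D3(BJ)/def2-SVP in the gas phase goes with the lower reaction energy between the separate, relaxed molecules of the two sides; in two further pairs the barrier differs though the reaction energy does not. Now the distances at the transition state. The members with chlorine, bromine or fluorine on C6 show lengths of 2.50 Å for C5-C2 and 1.91 Å for C1-N8 at the transition state of the chloro member, lengths of 2.51 Å for C5-C2 and 1.91 Å for C1-N8 at the transition state of the bromo member and lengths of 2.54 Å for C5-C2 and 1.89 Å for C1-N8 at the transition state of the fluoro member. The other three show lengths of 2.33 Å for C5-C2 and 2.02 Å for C1-N8 at the transition state of the formyl member, lengths of 2.35 Å for C5-C2 and 1.97 Å for C1-N8 at the transition state of the methyl member and lengths of 2.37 Å for C5-C2 and 1.94 Å for C1-N8 at the transition state of the methoxy member. Does the C5-C2 distance at the transition state go along with the barrier? Among the six members, in six of the eight pairs that differ in both, the lower barrier in electronic energy above the separated molecules at ωB97M-V/def2-TZVP//B3LYP-D3(BJ)/def2-SVP in the gas phase goes with the longer C5-C2 distance at the transition state, in the other two with the shorter; in one further pair the barrier differs though that distance does not. A word on terms before you ask how far each new bond has come: by bond order is meant the Wiberg bond order in the IAO basis, at B3LYP-D3(BJ)/def2-SVP.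

Which of the two new bonds has come further with chlorine, bromine or fluorine on C6? At the transition state of the bromo member, C1-N8 is further along than C5-C2, and C1-N8 is further along than C5-C2 at the transition state of the chloro member. And at the transition state of the fluoro member, C5-C2 is less advanced than C1-N8.

How evenly do the bonds change? For these three the calculation gives a synchronicity of 0.68 at the transition state of the bromo member, a synchronicity of 0.68 at the transition state of the chloro member and a synchronicity of 0.66 at the transition state of the fluoro member. The remaining three carry a synchronicity of 0.85 at the transition state of the formyl member, a synchronicity of 0.82 at the transition state of the methyl member and a synchronicity of 0.79 at the transition state of the methoxy member.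

And where on the path do the saddle points stand? On average the two forming bonds stand at 40% of their change in bond order at the transition state of the methoxy member, and the transition state of the methoxy member is central. On average the two forming bonds stand at 39% of their change in bond order at the transition state of the methyl member, and the transition state of the methyl member is early.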